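`CCC/[C:7](C)=[S+:3]/[O-:1].FC(F)C[C:8]#[CH:4]`

How high is the barrier of this step, and from which zero, at which level and in which medium is it counted?

The ring in which the bonds change has five atoms, C7, S3, O1, C8 and C4, and they come from the two molecules of `CCC/[C:7](C)=[S+:3]/[O-:1].FC(F)C[C:8]#[CH:4]>>CCC[C@:7]1(C)[S:3][O:1][C:8](CC(F)F)=[CH:4]1`. The step drawn here, read from left to right, is a 1,3-dipolar cycloaddition of a sulfine (a thiocarbonyl oxide) to an alkyne. This sulfine has two forms, and this step starts from the one with the larger group on carbon across from the oxygen; its barrier and reaction energy count from that form alone.

Two bonds form. C7-C4 joins the sulfine carbon to the alkyne end that bears hydrogen, and O1-C8 joins the sulfine oxygen to the inner alkyne carbon. C7-S3 drops to a single bond. C4-C8, drawn triple in the alkyne, stands as the ring double bond in the product. In that product C7 carries the methyl and propyl groups, and C8 carries the difluoroethyl group.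

How high does the saddle point stand above its starting point? Which starting point is meant? What do other levels make of the same structures? Where does the step end?

What follows is electronic energy at ωB97M-V/def2-TZVP on geometries from B3LYP-D3(BJ)/def2-SVP in the gas phase, with each barrier counted from the separated molecules, wherever nothing else is named. The saddle point has a barrier of 21.7 kcal/mol at ωB97M-V/def2-TZVP//B3LYP-D3(BJ)/def2-SVP in the gas phase, in electronic energy, above the separated molecules.

The two partners also form a complex at the reactant end of the path, and this minimum is a second starting point. That starting point gives a barrier of 26.7 kcal/mol at ωB97M-V/def2-TZVP//B3LYP-D3(BJ)/def2-SVP in the gas phase, in electronic energy, above the complex of the two partners.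

How far apart do the two zeros lie at the level of the geometries? Counted from the complex of the two partners the barrier in electronic energy at B3LYP-D3(BJ)/def2-SVP in the gas phase is 9.0 kcal/mol higher than counted from the separated molecules. The depth of the complex is no sharp number here: in a double-zeta basis close partners borrow each other's basis functions, and that lowers both the complex and the transition state by a few kcal/mol against the separated molecules.

Now the level of theory, with the structures held fixed. One set of structures, the saddle point and the minima on both sides as optimised at B3LYP-D3(BJ)/def2-SVP, gives a barrier in electronic energy above the separated molecules in the gas phase of 11.3 kcal/mol at B3LYP-D3(BJ)/def2-SVP, 11.0 kcal/mol at B3LYP-D3(BJ)/6-31G(d), 16.4 kcal/mol at M06-2X/6-311+G(d,p), 19.0 kcal/mol at PBE0-D3(BJ)/def2-TZVP and 21.7 kcal/mol at ωB97M-V/def2-TZVP.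

Each of these can be held against the level of the geometries. Taking them in turn, set against B3LYP-D3(BJ)/def2-SVP, B3LYP-D3(BJ)/6-31G(d)//B3LYP-D3(BJ)/def2-SVP moves the barrier, counted from the separated molecules, by 0.3 kcal/mol: the two values count as about the same; both barriers are in electronic energy in the gas phase. Next, set against B3LYP-D3(BJ)/def2-SVP, M06-2X/6-311+G(d,p)//B3LYP-D3(BJ)/def2-SVP raises the barrier, counted from the separated molecules, by 5.1 kcal/mol; both barriers are in electronic energy in the gas phase. Then, set against B3LYP-D3(BJ)/def2-SVP, PBE0-D3(BJ)/def2-TZVP//B3LYP-D3(BJ)/def2-SVP raises the barrier, counted from the separated molecules, by 7.7 kcal/mol; both barriers are in electronic energy in the gas phase.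

What does a continuum model do to the count from the separated molecules? For toluene, at B3LYP-D3(BJ)/def2-SVP, in electronic energy, a conductor-like polarizable continuum model of toluene in place of the gas phase raises the barrier, counted from the separated molecules, by 2.3 kcal/mol, and at B3LYP-D3(BJ)/def2-SVP, in electronic energy, the SMD (solvation model based on density) continuum model of toluene in place of the gas phase raises the barrier, counted from the separated molecules, by 2.3 kcal/mol. For acetonitrile, at B3LYP-D3(BJ)/def2-SVP, in electronic energy, a conductor-like polarizable continuum model of acetonitrile in place of the gas phase raises the barrier, counted from the separated molecules, by 4.2 kcal/mol, and at B3LYP-D3(BJ)/def2-SVP, in electronic energy, the SMD (solvation model based on density) continuum model of acetonitrile in place of the gas phase raises the barrier, counted from the separated molecules, by 3.8 kcal/mol.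

Where does the step lead? The step has a reaction energy of -45.3 kcal/mol at ωB97M-V/def2-TZVP//B3LYP-D3(BJ)/def2-SVP in the gas phase, in electronic energy, between the minima at the two ends of the path. The path shows a reaction energy of -52.5 kcal/mol at B3LYP-D3(BJ)/def2-SVP in the gas phase, in electronic energy, between the minima at the two ends of the path.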